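Take the step as drawn: `C=C[N:6]=[N+:8]=[N-:4].C/[CH:2]=[CH:9]\C1OCCO1>>C=C[N:6]1[N:8]=[N:4][C@H:2](C)[C@@H:9]1C1OCCO1`. What has to be made? Two new bonds, N6-C9 and N4-C2. What has to give way? The drawing shows no bond breaking outright, but N6-N8 drops to a single bond and C9-C2 drops to a single bond. As drawn, from left to right, this step is a 1,3-dipolar cycloaddition of an azide to an alkene.

Now look at the partners. In the azide, N6 carries the vinyl group, N4 is the terminal nitrogen and N8 stands between them. On the alkene, C2 carries the methyl group and C9 carries the dioxolane ring. So N6 ends up bonded to C9 and N4 to C2, and the product holds a new ring of five atoms: N6, N8, N4, C2 and C9. At the saddle point, the reacting atoms form a ring of five atoms.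

You find that saddle point and the minima on both sides at B3LYP-D3(BJ)/def2-SVP. Every other level in this case is a single point on those geometries. So what can you ask? How high is the barrier at the geometry's own level? How far does each other level shift it, and in which direction? What becomes of the reaction energy?

Unless something else is named, an energy here is an electronic energy at B3LYP-D3(BJ)/def2-SVP in the gas phase and a barrier is counted from the separated molecules. Start at home: the calculation gives a 10.7 kcal/mol barrier at B3LYP-D3(BJ)/def2-SVP in the gas phase, in electronic energy, above the separated molecules. And between the two sides of the reaction? There you have a -34.0 kcal/mol reaction energy at B3LYP-D3(BJ)/def2-SVP in the gas phase, in electronic energy, between the separate, relaxed molecules of the two sides.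

Next, on those geometries, you get a 10.9 kcal/mol barrier at PBE0-D3(BJ)/def2-SVP//B3LYP-D3(BJ)/def2-SVP in the gas phase, in electronic energy, above the separated molecules. In electronic energy in the gas phase, the change from B3LYP-D3(BJ)/def2-SVP to PBE0-D3(BJ)/def2-SVP//B3LYP-D3(BJ)/def2-SVP moves the barrier, counted from the separated molecules, by 0.2 kcal/mol: the two values count as about the same. For the two sides of the reaction, the entry is a -41.3 kcal/mol reaction energy at PBE0-D3(BJ)/def2-SVP//B3LYP-D3(BJ)/def2-SVP in the gas phase, in electronic energy, between the separate, relaxed molecules of the two sides.

Last, for the saddle point on those same geometries, you have a 16.9 kcal/mol barrier at M06-2X/6-311+G(d,p)//B3LYP-D3(BJ)/def2-SVP in the gas phase, in electronic energy, above the separated molecules. In electronic energy in the gas phase, the change from B3LYP-D3(BJ)/def2-SVP to M06-2X/6-311+G(d,p)//B3LYP-D3(BJ)/def2-SVP raises the barrier, counted from the separated molecules, by 6.2 kcal/mol. For the two sides of the reaction, you have a -37.4 kcal/mol reaction energy at M06-2X/6-311+G(d,p)//B3LYP-D3(BJ)/def2-SVP in the gas phase, in electronic energy, between the separate, relaxed molecules of the two sides.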